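What could the forecaster see? The structures, the bonds that change, the level, the medium and what was asked. No number of the calculation reached it. So the reasoning has to begin where any reader begins, with the drawing:

`CCC(=O)[C@H]1C[N:4]([Si:8](C)(C)C)[C:6]1=[O:7]>>CCC(=O)[C@H]1C[N:4]=[C:6]1[O:7][Si:8](C)(C)C`

The reactant contains a four-membered ring. N4 and C6 are neighbours in that ring. Si8, the silicon of a trimethylsilyl group, is bonded to N4, and O7 is double-bonded to C6. On the right of the arrow, Si8 is bonded to O7 and N4 is double-bonded to C6. Si8-O7 forms and Si8-N4 breaks, while N4-C6 rises to a double bond and C6-O7 drops to a single bond.

As drawn, from left to right, this step is a 1,3-shift of a silyl group from nitrogen to oxygen.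

How high should the barrier be? The forecaster pictured N4, C6, O7 and Si8 all bonded at once in one cyclic arrangement, with silicon five-coordinate. It thought silicon would tolerate that arrangement well, and that this should lower the barrier. It reasoned that the angle at silicon between nitrogen and oxygen would be forced to be small, and that this should push the barrier up. The forecaster thought the product would be the less stable isomer, since its small ring would carry a carbon-nitrogen double bond. It expected this to push the barrier up as well.

What should the transition state look like? With a product of that kind, the transition state should be late, with the silicon-oxygen bond substantially formed and the silicon-nitrogen bond considerably stretched. The forecaster guessed a length for each of the two bonds from the normal length of each. It expected Si8-N4 to be stretched and Si8-O7 to be still longer than normal.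

Now the calculation, and with it the lengths of the two bonds at silicon. The bond that breaks begins with Si8-N4 at 1.79 Å at the reactant end of the path and goes on to Si8-N4 at 2.17 Å at the transition state. The forecast of 2.10 Å for Si8-N4 proved 0.07 Å too short, which counts as a hit.

The bond that forms shows Si8-O7 at 2.10 Å. The forecast of 1.92 Å for Si8-O7 proved 0.18 Å too short. The optimised product closes the path with Si8-O7 at 1.74 Å at the product end of the path.

Lengths alone leave open how much of each bond is there. By bond order is meant the Wiberg bond order in the IAO basis, by charge the IAO charge, at B3LYP-D3(BJ)/def2-SVP. How far, in those terms, has the reorganisation come at the saddle point? The two bonds at silicon carry a bond order of 0.35 for Si8-O7 at the transition state and a bond order of 0.40 for Si8-N4. Next to these stand a bond order of 1.52 for N4-C6 and a bond order of 1.37 for C6-O7. Si8-O7 stands at 52% of its change in bond order, and Si8-N4 stands at 49% of its change in bond order. The two forming and breaking bonds have made 50% of their change in bond order on average. At the transition state, Si8-O7 and Si8-N4 are about equally far along. As for the position of the saddle point on the path, the blind forecast that the transition state would be late does not hold: the transition state is central.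

What kind of path leads there? The path has a single stage, and along the path Si8-O7 and Si8-N4 change together. The saddle point on it has a single imaginary frequency of 278i cm-1. Si8-O7 makes up 63% of the stretching of the two forming and breaking bonds in the imaginary mode, and Si8-N4 makes up 37% of the stretching of the two forming and breaking bonds in the imaginary mode.

What happens to the charges on the three atoms around the migrating group? They start from 1.20 e on Si8 at the reactant end of the path, -0.45 e on N4 and -0.46 e on O7. They stand next at 1.21 e on Si8 at the transition state, -0.41 e on N4 and -0.51 e on O7.

That leaves the question of energy, the one the forecast opened with. Unless the sentence names something else, read every energy as electronic energy at ωB97M-V/def2-TZVP on geometries from B3LYP-D3(BJ)/def2-SVP in the gas phase and every barrier as measured from the minimum at the reactant end of the path. Across the whole step, the computed path arrives at a reaction energy that comes to 10.1 kcal/mol between the minima at the two ends of the path, in electronic energy at ωB97M-V/def2-TZVP//B3LYP-D3(BJ)/def2-SVP in the gas phase. For the crossing itself, the calculation has a barrier that comes to 37.2 kcal/mol above the minimum at the reactant end of the path, in electronic energy at ωB97M-V/def2-TZVP//B3LYP-D3(BJ)/def2-SVP in the gas phase. The blind forecast of 26.0 kcal/mol for the barrier in electronic energy above the minimum at the reactant end of the path at ωB97M-V/def2-TZVP//B3LYP-D3(BJ)/def2-SVP in the gas phase proved 11.2 kcal/mol too low.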